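`C/[C:4](=[CH:8]/[CH:1]=[CH2:7])[CH:6]=[CH2:3]`

The bonds to look at are C7-C3, C1-C8, C4-C6, C7-C1, C8-C4 and C6-C3, in the reaction `C/[C:4](=[CH:8]/[CH:1]=[CH2:7])[CH:6]=[CH2:3]>>C[C:4]1=[CH:6][CH2:3][CH2:7][CH:1]=[CH:8]1`. As drawn, from left to right, this step is a 6 pi electrocyclic ring closure.

The reactant `[CH2:7]=[CH:1]/[CH:8]=[C:4](/C)[CH:6]=[CH2:3]` is an open chain of six carbons with three double bonds, each separated from the next by one single bond, and one methyl group on the chain. Walk along it from one end. C7 is a terminal methylene, joined by a double bond to C1. C1 is joined by a single bond to C8. C8 is joined by a double bond to C4, C4 by a single bond to C6, and C6 by a double bond to C3, the other terminal methylene. The product `CC1=CCCC=C1` is a six-membered carbon ring with two double bonds next to each other in the ring and the methyl group outside it.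

Now the bookkeeping. One new bond is made: C7-C3 forms, joining the two methylene ends and closing the ring. No bond breaks outright. The other five bonds on the list change order. C7-C1 drops to a single bond. C8-C4 drops to a single bond. C6-C3 drops to a single bond. C1-C8 rises to a double bond. C4-C6 rises to a double bond. Three double bonds go in and two come out.

As for what the reacting atoms carry, the chain holds carbon and hydrogen alone, and no atom bears a formal charge. The one substituent is the methyl group on C4, an inner carbon of the chain. In the reactant that group stands on a carbon of the central double bond, and in the product it stands on a carbon of the ring double bond shared with C6. As drawn, C1 and C6 stand on the same side of the C8-C4 double bond, with the methyl group opposite C1. The two carbons that join, C7 and C3, bear hydrogens alone, two each, on both sides of the reaction. C1, C8 and C6 bear one hydrogen each. C4 is bonded to C6 and C6 to C3, so the methyl-bearing carbon stands two bonds from C3 and three bonds from C7 along the chain.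

Energies are electronic, at B3LYP-D3(BJ)/def2-SVP in the gas phase, counted from the minimum at the reactant end of the path; how far a bond has come means the share made of its change in Wiberg bond order between the path's two ends. 19.7 kcal/mol up to the saddle point, -26.3 kcal/mol from end to end of the path. The saddle point in numbers: C7-C3 2.26 Å (bond order 0.42). At the saddle point the forming bond has come 41% of its way; its class, 174 steps computed alike, has a median of 40%, with eight of ten from 37% to 41%: this step lies at the upper edge of that span, within a point of its end. Halved at the median of their reaction energies, -22.7 kcal/mol, these steps show a median of 41% at the saddle points of the more downhill half and of 39% in the other half: 2 points apart, the more downhill half the further along, but step by step the tie is weak (a correlation of -0.45 between reaction energy and progress; short of -0.50): in this class the two halves do not part clearly; this step is of the more downhill half. Three classes computed alike, in the order of their median reaction energies, each with that median and with the median of how far the bonds have come at its saddle points: 165 steps of the kind a Curtius rearrangement: -47.7 kcal/mol, 35%; this step's own class, 174 steps: -22.7 kcal/mol, 40%; 408 steps of the kind a cheletropic loss of sulfur dioxide from a 3-sulfolene to a diene: +1.1 kcal/mol, 54%. On a next step of this step's class allow for 3 points to either side of the class's median: eight of ten or more of its steps lie within that. At the more reliable ωB97M-V/def2-TZVP the median reaction energy for the Curtius rearrangement would be about -56 kcal/mol in place of -47.7 kcal/mol. At ωB97M-V/def2-TZVP the median reaction energy for the cheletropic loss of sulfur dioxide from a 3-sulfolene to a diene would be about +14 kcal/mol in place of +1.1 kcal/mol.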